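Two groups stand out around the reacting atoms in `F[C:13]1=[CH:7][CH2:11][CH2:9][CH:5]=[CH:2]1.CN1C(=O)[CH:8]=[CH:1]C1=O>>F[c:13]1[cH:7][cH:11][cH:9][cH:5][cH:2]1.CN1C(=O)[CH2:8][CH2:1]C1=O`: a fluorine on one ring and a pair of carbonyl groups on the other. The step drawn here, read from left to right, is a transfer of two hydrogens from a dihydroarene to an alkene, drawn as one step. The fluorinated molecule, `F[C:13]1=[CH:7][CH2:11][CH2:9][CH:5]=[CH:2]1`, is a six-membered carbon ring with two double bonds, C13-C7 and C5-C2, joined through the single bond C2-C13. C13 carries the fluorine, while C7, C2 and C5 each carry one hydrogen. The two remaining ring carbons, C11 and C9, are bonded to each other and are both methylene carbons. H11 is one of the two hydrogens on C11, and H9 is one of the two on C9. C11 is bonded to C7, and C9 to C5, so the fluorine-bearing carbon touches neither of them. The other molecule, `CN1C(=O)[CH:8]=[CH:1]C1=O`, is a five-membered imide ring. Its nitrogen bears a methyl group and stands between two carbonyl carbons, and the double bond C8-C1 completes the ring. C8 and C1 each bear one hydrogen and one carbonyl carbon. The C11-H11 and C9-H9 bonds break. H11-C8 and H9-C1 form, and C8-C1 drops to a single bond. In the six-membered ring, C11-C9, C11-C7, C9-C5 and C2-C13 gain double-bond character, while C13-C7 and C5-C2, drawn double in the reactant, become ring bonds of a benzene. The carbon-fluorine bond, the methyl group and both carbonyl groups are drawn unchanged on both sides. New on the right are fluorobenzene, `F[c:13]1[cH:7][cH:11][cH:9][cH:5][cH:2]1`, with one hydrogen on every ring carbon but C13, and the saturated imide `CN1C(=O)[CH2:8][CH2:1]C1=O`, with two hydrogens each on C8 and C1. In this class two molecules meet at the saddle point; level, geometries and harmonic frequencies: B3LYP-D3(BJ)/def2-SVP, gas phase; both barriers count from the separated molecules. Added here is the change in zero-point energy, the energy that a molecule's vibrations keep even at absolute zero. A correction of -3.4 kcal/mol leads from 14.8 kcal/mol in electronic energy to 11.4 kcal/mol with zero-point energy. Four in five of 33 counted reactions of the class show a correction from -3.5 kcal/mol to -2.4 kcal/mol, median -3.2 kcal/mol. For a further reaction of the class: its electronic barrier less 3.2 kcal/mol, margin 0.8 kcal/mol: enough in at least four of five counted reactions. Here: 14.8 kcal/mol less 3.2 kcal/mol leaves 11.6 kcal/mol, against 11.4 kcal/mol computed: 0.2 kcal/mol apart, inside the margin. With the geometries unchanged, a better level, ωB97M-V/def2-TZVP, gives this step an electronic barrier of 26.8 kcal/mol.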